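`CS/[CH:7]=[CH:6]/[CH:4]=[CH2:9].COCC[CH:3]=[O:8]>>COCC[C@H:3]1[C@@H:7](SC)[CH:6]=[CH:4][CH2:9][O:8]1`

`CS/[CH:7]=[CH:6]/[CH:4]=[CH2:9].CCOC[CH:3]=[O:8]>>CCOC[C@H:3]1[C@@H:7](SC)[CH:6]=[CH:4][CH2:9][O:8]1`

One class holds both reactions shown: taken from left to right as drawn, either one is a hetero-Diels-Alder reaction of a diene with a heterodienophile.

Same in the methoxymethyl member and the ethoxy member: the left-hand side holds the diene, a carbon chain C7, C6, C4, C9 with a methylthio group on C7 and a methylene at C9, plus an aldehyde whose carbonyl carbon is C3 and whose carbonyl oxygen is O8. The right-hand side of each is a single molecule, with a six-membered ring of O8, C3, C7, C6, C4 and C9. Two bonds are new there: C7-C3 forms and C9-O8 forms, and these close the ring. The double bonds of the left-hand side are gone: C3-O8 drops to a single bond, C7-C6 drops to a single bond, and C4-C9 drops to a single bond. C6-C4 rises to a double bond, inside the ring.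

The changed group belongs to the chain on C3. In both reactions C3 carries a methylene, and that methylene bears the methoxymethyl group in the methoxymethyl member and the ethoxy group in the ethoxy member. So the group sits one atom off C3, on the aldehyde carbon's neighbour on the left-hand side and on the ring carbon's neighbour on the right-hand side. The ether oxygen stands two carbons from C3 in the methoxymethyl member and one carbon from C3 in the ethoxy member.

Structures are not part of the comparison: reactants and products are those optimised at B3LYP-D3(BJ)/def2-SVP for both levels; the reaction energies compared are electronic ones, for the gas phase; right-hand side less left-hand side, taken between the separate, relaxed molecules of the two sides: that is either member's reaction energy; reaction energies are ranked with their signs, the more negative being the lower, and not ranked at 1.0 kcal/mol or less apart. At B3LYP-D3(BJ)/def2-SVP the methoxymethyl member shows a reaction energy of -26.1 kcal/mol, the ethoxy member one of -28.1 kcal/mol: a difference of 2.0 kcal/mol, and the ethoxy member lies lower. The reaction energies at B3LYP-D3(BJ)/def2-TZVP are -17.7 kcal/mol (the methoxymethyl member) and -19.4 kcal/mol (the ethoxy member): the ethoxy member is lower in reaction energy by 1.7 kcal/mol. Subtracting the methoxymethyl member's reaction energy from the ethoxy member's gives the energy of a formal exchange: the ethoxy member's reaction forwards, the methoxymethyl member's backwards. On going from B3LYP-D3(BJ)/def2-SVP to B3LYP-D3(BJ)/def2-TZVP the reaction energy of the methoxymethyl member shifts by +8.4 kcal/mol, the one of the ethoxy member by +8.7 kcal/mol; that takes the difference from -2.0 kcal/mol to -1.7 kcal/mol: a change of 0.3 kcal/mol. For this class the count runs over 1,499 pairs, which draw on 1,358 reactions: the median sizes are 7.2 kcal/mol for the shift of a reaction energy and 0.5 kcal/mol for the change of a difference; in eight pairs out of ten the change stays at 1.1 kcal/mol or less; 1,075 pairs can be ranked at B3LYP-D3(BJ)/def2-SVP, and at B3LYP-D3(BJ)/def2-TZVP the ranking is unchanged in 990, reversed in 3 and lost, as too close, in 82; this pair is one of the pairs counted for the class. If a pair is a new one of this class, take the difference as it stands at B3LYP-D3(BJ)/def2-SVP and use that value at B3LYP-D3(BJ)/def2-TZVP: eight pairs out of ten stay within 1.1 kcal/mol; the lower member stays the lower in 990 of 1,075 pairs that can be ranked; one reaction energy alone shifts by 7.2 kcal/mol in the median, at least double the 0.5 kcal/mol of a difference; whether either level is right in itself, these counts do not say. In this pair the difference changes by 0.3 kcal/mol, within the rule's 1.1 kcal/mol; the ranking is the same both times: the ethoxy member lies lower at B3LYP-D3(BJ)/def2-SVP and at B3LYP-D3(BJ)/def2-TZVP.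

How often such an estimate holds was counted on some computed cases of the class; for further cases it may hold less often.

With the geometries unchanged, a better level, ωB97M-V/def2-TZVP, gives reaction energies of -26.2 kcal/mol for the methoxymethyl member and -28.0 kcal/mol for the ethoxy member.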